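Take the reaction as drawn, `N#Cc1ccc(/[CH:5]=[N+:8]2\CCC(=O)[N-:3]2)cc1.[CH2:7]=[O:9]>>N#Cc1ccc([C@H:5]2[N:8]3CCC(=O)[N:3]3[CH2:7][O:9]2)cc1`, and look at what sits on the reacting atoms. C5 carries one hydrogen and a benzene ring, and that benzene ring bears a cyano group at its para position. C5 is double-bonded to N8, which has a positive formal charge. N8 is bonded to N3, which has a negative formal charge, and N3 stands next to a carbonyl group. The ring of that molecule has five members, two of them methylene groups. In the other molecule, C7 carries two hydrogens and a double bond to O9, and nothing else.

As drawn, from left to right, this step is a 1,3-dipolar cycloaddition of an azomethine imine to a carbonyl group. To be exact about the two molecules, partner A is `N#Cc1ccc(/[CH:5]=[N+:8]2\CCC(=O)[N-:3]2)cc1`, which bears N3, C5 and N8, and partner B is `[CH2:7]=[O:9]`, which bears C7 and O9.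

What has to change? Two bonds form, C5-O9 and N3-C7. C5-N8 drops to a single bond. O9-C7 drops to a single bond. The product as drawn has two five-membered rings.

That leaves you with some open questions. How far has each new bond come at the saddle point? Which partner gives up charge? How high is the climb, and where does the step end?

Go to the transition state. The optimised structure has C5-O9 at 2.08 Å and N3-C7 at 1.84 Å at the transition state. For comparison, the product has C5-O9 measuring 1.42 Å at the product end of the path and N3-C7 measuring 1.46 Å.

How far has each bond come? You need a convention here: the charges are IAO charges and the bond orders are of Wiberg's kind, in the IAO basis. The bond order of C5-O9 at the transition state, 0.29, is smaller than that of N3-C7, 0.54. C5-O9 has made 30% of its change in bond order at the transition state, and N3-C7 has made 54% of its change in bond order. The calculation also assigns this structure a synchronicity of 0.72 at the transition state. And the two drawn double bonds? The same structure has a C5-N8 bond order of 1.43 at the transition state and an O9-C7 bond order of 1.41.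

Where does that place the structure between reactant and product? On average the two forming bonds stand at 42% of their change in bond order, and the saddle point is central. How many stages are there on the way? The path has a single stage.

Now the charge. Partner A has given up 0.23 e of charge at the transition state, and partner B has taken up 0.23 e of charge at the transition state. You can see this on a single atom: O9 carries a charge of -0.40 e on O9 at the reactant end of the path and a charge of -0.53 e on O9 at the transition state.

So how high is the climb? Note the convention: unless something else is named, barriers are counted from the separated molecules and given in electronic energy, in the gas phase, at B3LYP-D3(BJ)/def2-SVP. The calculation arrives at a barrier that comes to -0.5 kcal/mol above the separated molecules, in electronic energy at B3LYP-D3(BJ)/def2-SVP in the gas phase. The other count gives a barrier that comes to 9.2 kcal/mol above the complex of the two partners, in electronic energy at B3LYP-D3(BJ)/def2-SVP in the gas phase. Counted from the complex of the two partners the barrier in electronic energy at B3LYP-D3(BJ)/def2-SVP in the gas phase is 9.7 kcal/mol higher than counted from the separated molecules. Keep basis-set superposition in mind: with a double-zeta basis, partners that sit close use each other's basis functions, so the complex and the saddle point both come out a few kcal/mol too low relative to the separated molecules. The separated molecules first bind to the complex; the saddle point lies above that complex and below the separated molecules: hence the minus sign.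

And where does the step end? It ends with a reaction energy of -29.2 kcal/mol between the separate, relaxed molecules of the two sides, in electronic energy at B3LYP-D3(BJ)/def2-SVP in the gas phase. B3LYP-D3(BJ)/def2-SVP puts this step's reaction energy too high: on the same geometries ωB97M-V/def2-TZVP gives -37.2 kcal/mol.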